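Bonds to make and break in `CC[C:6]1=[CH:7][CH:2]=[CH:5][C@@H:4]1[SiH:3](C)C>>CC[C:6]1=[CH:4][C@@H:5]([SiH:3](C)C)[CH:2]=[CH:7]1`: Si3-C5 forms and Si3-C4 breaks. The step drawn here, read from left to right, is a [1,5]-sigmatropic shift of a silyl group around a cyclopentadiene ring.

Start with the reactant. It is a five-membered carbon ring; going round it, the atoms run C4, C5, C2, C7, C6, and C6 closes back onto C4. C4 is the one saturated ring carbon. It carries a hydrogen and the dimethylsilyl group, whose silicon, Si3, holds two methyl groups and a hydrogen of its own. The two ring double bonds are C7-C6 and C5-C2, and C2-C7 is the single bond joining them.

Now what sits at the reacting atoms. C4 has two ring neighbours. One is C6, which bears the ethyl group and has no hydrogen. The other is C5, which bears one hydrogen and nothing else. Si3 goes to C5, the neighbour of C4 without the ethyl group, and it takes its methyl groups and its hydrogen along. No bond inside the dimethylsilyl group changes as drawn.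

The product has the same five ring atoms in the same sequence, and the same atoms overall: one molecule goes in, and one isomer comes out. C5 is now the saturated ring carbon, with its hydrogen and the dimethylsilyl group. C4 keeps its hydrogen and loses the silicon, so it becomes a double-bond carbon.

The ring's bonds have to be rewritten to match. C4-C6 rises to a double bond. C2-C7 rises to a double bond. C5-C2 drops to a single bond. C7-C6 drops to a single bond. So the ring again has two double bonds, and again they are joined by a single bond, but the pairs are new. That makes six bonds to keep track of: one forms, one breaks, and four change order.

The ethyl group stays on C6 throughout. In the reactant, the silicon-bearing carbon is a direct ring neighbour of C6. In the product, C4 stands between C6 and the silicon-bearing carbon, and C6 is now a partner of C4 in a double bond.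

Energies are electronic, at B3LYP-D3(BJ)/def2-SVP in the gas phase, counted from the minimum at the reactant end of the path; how far a bond has come means the share made of its change in Wiberg bond order between the path's two ends. 14.5 kcal/mol up to the saddle point, -0.3 kcal/mol from end to end of the path. The saddle point has Si3-C5 at 2.16 Å (bond order 0.42) and Si3-C4 at 2.19 Å (bond order 0.39). On the mean the two forming and breaking bonds have come 52% of their way at the saddle point; the 152 steps of its class computed alike show a median of 51%, eight of ten between 49% and 54%: this step lies inside that span. Up to a reaction energy of +1.4 kcal/mol, their median, these steps make up the half with the lower reaction energies, with saddle points at a median of 50%; the other half at 52%: in this class the bonds have come less far at the saddle points of the steps with the lower reaction energies; this step is of the half with the lower reaction energies. Three classes computed alike, in the order of their median reaction energies, each with that median and with the median of how far the bonds have come at its saddle points: a 1,3-dipolar cycloaddition of a nitrile imine to an alkene, 273 steps: -56.0 kcal/mol, 23%; a hetero-Diels-Alder reaction of a heterodiene with an alkene, 165 steps: -29.0 kcal/mol, 35%; this step's class, 152 steps: +1.4 kcal/mol, 51%. On a next step of this step's class allow for 3 points to either side of the class's median: eight of ten or more of its steps lie within that; less far the lower that next step's reaction energy.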